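How high is the barrier when the tert-butyl radical meets the substrate in this step: `C(=C(\C(=O)O[C@H](C[C@@]1(C)[C:6](C([C@@H]([C@@]2(C)C(CC[C@@H](C(/C(=C/C)C)=O)[C@H]12)=C)O)=O)=[CH2:2])[C@@]1(O)CC(OC1)=O)C)/C.C[C:4](C)C>>C(/C)(=C/C)C(=O)O[C@@H]([C@]1(CC(OC1)=O)O)C[C@]1(C)[C@H]2[C@H](C(=O)/C(C)=C/C)CCC([C@]2(C)[C@H](C([C:6]1[CH2:2][C:4](C)(C)C)=O)O)=C`? In kind, the step is an addition of a carbon radical to the methylene carbon of an alkene that bears a carbonyl group. The two sides of the drawing show that one bond forms, C2-C4, and that none breaks, while C6-C2 falls to a single bond. C4 is the radical carbon and bears three methyl groups. C2 is a methylene carbon with two hydrogens and no other substituent. C6, the other alkene carbon, is bonded to a ketone carbonyl carbon and to a quaternary carbon that bears a methyl group. In the product, C6 is the radical carbon, with those two neighbours and C2 around it. The substrate carries three further carbon-carbon double bonds, and all three stand unchanged on both sides of the drawing.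

How far apart are C2 and C4 at the saddle point, and how much has the alkene bond stretched there? The calculation places the two carbons at a C2-C4 distance of 2.39 Å at the saddle point, set against a C2-C4 distance of 1.57 Å at the path's end. For the alkene bond, the three structures show C6-C2 at 1.33 Å at the path's start, a C6-C2 distance of 1.36 Å at the saddle point and a C6-C2 distance of 1.50 Å at the end of the path.

The question of energy comes next. Here, the scale is gas-phase electronic energy, from the partners' complex. A neural network potential named OrbMol v2 provided the geometries and energies. The addition of the tert-butyl radical to C2 has a 1.4 kcal/mol barrier. And where does the step finish? The computed answer is a -29.8 kcal/mol reaction energy from one end of the path to the other. Only one starting conformer and arrangement of the partners was followed. The potential approximates ωB97M-V in def2-TZVPD.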